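A: Start from the drawn reactant, `C[Se@@:5](=[O:2])[C@H:7]1CCC[CH2:8]1`. Se5 carries a methyl group, the doubly bonded O2 and the ring carbon C7 of a cyclopentyl group. C7 has C8 as its ring neighbour, and C8 bears H8.

B: And on the product side?

A: Two molecules, `C[Se:5][OH:2]` and `C1C[CH:7]=[CH:8]C1`. In the one, O2 holds the former H8 and is singly bonded to Se5. The other is the carbocycle with a double bond between C7 and C8.

B: Then read the changes off for me.

A: H8-O2 forms, H8-C8 breaks and C7-Se5 breaks. C8-C7 rises to a double bond. At the saddle point the reacting atoms form a ring of five atoms, namely O2, Se5, C7, C8 and H8.

B: Where do the geometries come from, and how are the energies counted?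

A: For everything that comes next, the level is B3LYP-D3(BJ)/def2-SVP in the gas phase and the energies are given in electronic energy, unless something else is named; a barrier is counted from the reactant at its lowest located minimum. The saddle point and the minima on both sides were optimised there, and every other level is a single point on those geometries.

B: How high is the climb at the geometry's own level?

A: The calculation gives a barrier of 16.9 kcal/mol in electronic energy above the reactant at its lowest located minimum at B3LYP-D3(BJ)/def2-SVP in the gas phase.

B: What does another functional with the same basis set give?

A: There the calculation gives a barrier of 22.2 kcal/mol in electronic energy above the reactant at its lowest located minimum at ωB97X-D/def2-SVP//B3LYP-D3(BJ)/def2-SVP in the gas phase.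

B: And the third functional, with its own basis set?

A: That one yields a barrier of 24.5 kcal/mol in electronic energy above the reactant at its lowest located minimum at ωB97M-V/def2-TZVP//B3LYP-D3(BJ)/def2-SVP in the gas phase.

B: Now the reaction energies, in the same order of levels.

A: For the geometry's own level the calculation gives a reaction energy of 3.1 kcal/mol in electronic energy between the separate, relaxed molecules of the two sides at B3LYP-D3(BJ)/def2-SVP in the gas phase. Next comes a reaction energy of 2.7 kcal/mol in electronic energy between the separate, relaxed molecules of the two sides at ωB97X-D/def2-SVP//B3LYP-D3(BJ)/def2-SVP in the gas phase. The third value is a reaction energy of 2.3 kcal/mol in electronic energy between the separate, relaxed molecules of the two sides at ωB97M-V/def2-TZVP//B3LYP-D3(BJ)/def2-SVP in the gas phase.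

B: How does the barrier move against the geometry's own level?

A: By the calculation, going from B3LYP-D3(BJ)/def2-SVP to ωB97X-D/def2-SVP//B3LYP-D3(BJ)/def2-SVP, in electronic energy in the gas phase, raises the barrier, counted from the reactant at its lowest located minimum, by 5.3 kcal/mol.

B: And for the remaining level?

A: By the same calculation, going from B3LYP-D3(BJ)/def2-SVP to ωB97M-V/def2-TZVP//B3LYP-D3(BJ)/def2-SVP, in electronic energy in the gas phase, raises the barrier, counted from the reactant at its lowest located minimum, by 7.6 kcal/mol.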